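`[BH3-:7][NH3+:4].C/[N:5]=[CH:9]/c1ccccc1Cl`

A methyl group sits on N5 and a benzene ring on C9, with a chlorine on the ring carbon next to the one bonded to C9, while N4 and B7 carry hydrogens alone beside their bond to each other: `[BH3-:7][NH3+:4].C/[N:5]=[CH:9]/c1ccccc1Cl>>[BH2:7][NH2:4].C[NH:5][CH2:9]c1ccccc1Cl`.

As drawn, from left to right, this step is a transfer of two hydrogens from an amine borane to an imine.

What do the reacting atoms hold at the outset? N4 has three hydrogens, H4 among them, and a formal positive charge. B7 has three hydrogens, H7 among them, and a formal negative charge. N5 is double-bonded to C9, which has one hydrogen.

Which hydrogen goes where? H4 passes from N4 to N5: H4-N4 breaks and H4-N5 forms. H7 passes from B7 to C9: B7-H7 breaks and H7-C9 forms.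

What do the products look like? C9-N5 drops to a single bond. In the amine, N5 holds the methyl group, the former H4 and C9, and C9 holds two hydrogens and the ring. In the other product, B7 and N4 each carry two hydrogens, and no formal charge is drawn.

A solvent model enters by single points alone, on the geometries optimised in the gas phase; barriers are heights above the separated molecules; the level is B3LYP-D3(BJ)/def2-SVP throughout, and the kind of energy is electronic.

This step has a barrier of 5.8 kcal/mol in the gas phase and one of 10.9 kcal/mol in a conductor-like polarizable continuum model of toluene; that makes a shift of +5.1 kcal/mol.

With 117 steps of this class counted, the same change of medium shifts the barrier by +5.2 kcal/mol in the median, and by +3.7 kcal/mol to +6.1 kcal/mol in eight of ten; this step, itself counted, lies within that span.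

As for a further step of this class, the class's rule gives that step's barrier in the conductor-like model of toluene as the one in the gas phase plus 5.2 kcal/mol, in most cases within 1.5 kcal/mol, the span's greatest distance from the median; the margin takes up the spread of the shift: how near a continuum model comes to a real solvent is another matter.

For the step at hand, 5.8 kcal/mol plus 5.2 kcal/mol gives 11.0 kcal/mol, and the calculation in the conductor-like model of toluene has 10.9 kcal/mol; the gap, 0.1 kcal/mol, lies inside the margin; had nothing been added, 5.1 kcal/mol would lie between the two.

How often such an estimate holds was counted on some computed cases of the class; for further cases it may hold less often.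

B3LYP-D3(BJ)/def2-SVP puts this step's gas-phase barrier too low: on the same geometries ωB97M-V/def2-TZVP gives 12.8 kcal/mol.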